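Student: When `C=[CH:1]C` meets `N[N:5](N)[CH:6]=O`, what can these two molecules do to each other?

Tutor: Of the three rival channels open to this pair, which bonds does each one change, and how high does each saddle point stand? Let us read the structures. The alkene has a methyl group on one of its carbons. The other molecule has a central nitrogen that bears two amino groups and a formyl group.

Channel 2 is drawn as `C=[CH:1]C.N[N:5](N)[CH:6]=O>>C=[C:1](C)[N:5](N)N.O=[CH2:6]`. Here C1 is the alkene carbon that bears the methyl group, H1 is its hydrogen, N5 is the central nitrogen and C6 is the formyl carbon. C1-N5 forms and H1-C6 forms, while C1-H1 breaks and N5-C6 breaks. The products are `C=C(C)N(N)N` and `C=O`.

Channel 1 is drawn as `C[CH:1]=[CH2:2].NN(N)[CH:6]=O>>C[CH2:1][CH2:2][C:6](=O)N(N)N`. Its labels are its own: C1 is again the carbon that bears the methyl group, C2 is the methylene carbon, C6 is the formyl carbon and H6 is the formyl hydrogen. C2-C6 forms and C1-H6 forms, C6-H6 breaks, and C2-C1 drops to a single bond. Nothing splits off, and the one product is `CCCC(=O)N(N)N`.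

Channel 3 is drawn as `C=[CH:1]C.N[N:5](N)[CH:6]=O>>C=[C:1](C)[CH:6]=O.N[NH:5]N`, with the labels of channel 2. C1-H1 and N5-C6 break here as well, but the fragments swap partners: C1-C6 forms and H1-N5 forms. The products are `C=C(C)C=O` and `NNN`. In each of the three, the reacting atoms form a ring of four atoms at the transition state.

A word on terms: charges are IAO charges and bond orders are Wiberg bond orders in the IAO basis, at B3LYP-D3(BJ)/def2-SVP on the data set's geometries. How far has each channel come at its saddle point? The calculation finds that the four forming and breaking bonds have made 45% of their change in bond order on average at the transition state of channel 2. Next to that, the three forming and breaking bonds have made 39% of their change in bond order on average at the transition state of channel 1, and the four forming and breaking bonds have made 49% of their change in bond order on average at the transition state of channel 3.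

On the energies: barriers are counted from the separate reactants, each as the data set optimised it on its own; unless something else is named they are given in electronic energy, in the gas phase, at B3LYP-D3/TZVP. The energies are the RGD1 data set's own, at B3LYP-D3/TZVP; the set assigned each saddle point to its reaction with a trained classifier and reports no path followed from any of them at a DFT level; bond orders and charges are ours, at B3LYP-D3(BJ)/def2-SVP on the data set's geometries. Side by side, in rising order of the barrier in electronic energy at B3LYP-D3/TZVP in the gas phase (above the separate reactants, each as the data set optimised it on its own): channel 1, 60.2 kcal/mol; channel 3, 62.4 kcal/mol; channel 2, 74.5 kcal/mol. Channels 1 and 3 can be compared directly: the barrier in electronic energy at B3LYP-D3/TZVP in the gas phase (above the separate reactants, each as the data set optimised it on its own) of channel 3 lies 2.2 kcal/mol above that of channel 1. No winner is named among these channels: the data set holds further channels from this reactant that are not told here.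

Now the transition states themselves. On how evenly the bonds share the change, in rising order of the synchronicity at the transition state: channel 1, 0.58; channel 2, 0.83; channel 3, 0.89. In channel 1, which bond has come furthest? At the transition state of channel 1, C2-C6 is further along than C1-H6, and at the transition state of channel 1, C2-C6 is further along than C6-H6. The transition state of channel 1 is early. And in channel 2? C1-N5 is further along than H1-C6 at the transition state of channel 2, and at the transition state of channel 2, C1-H1 is less advanced than C1-N5. The transition state of channel 2 is central. And in channel 3? C1-H1 is further along than C1-C6 at the transition state of channel 3, and at the transition state of channel 3, C1-H1 is further along than N5-C6. C1-C6 and N5-C6 are about equally far along at the transition state of channel 3. The transition state of channel 3 is central.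

What charge does the formyl carbon carry at each saddle point? The optimised structures show 0.29 e on C6 at the transition state of channel 1, 0.23 e on C6 at the transition state of channel 2 and 0.27 e on C6 at the transition state of channel 3.

Last, the two sides of each channel: in rising order of the reaction energy in electronic energy at B3LYP-D3/TZVP in the gas phase (between the molecules of the two sides, each as the data set optimised it on its own): channel 1, -30.1 kcal/mol; channel 3, 5.9 kcal/mol; channel 2, 17.9 kcal/mol. Does the reaction energy go along with the barrier here?

Among the three channels, the reaction energy rises with the barrier in electronic energy at B3LYP-D3/TZVP in the gas phase.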